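`[CH2:9]=[N+:8]=[N-:2].Fc1cc(F)cc([C:1]#[CH:3])c1>>Fc1cc(F)cc([C:1]2=[CH:3][CH2:9][N:8]=[N:2]2)c1`

`[CH2:9]=[N+:8]=[N-:2].Fc1c(F)c(F)c([C:1]#[CH:3])c(F)c1F>>Fc1c(F)c(F)c([C:1]2=[CH:3][CH2:9][N:8]=[N:2]2)c(F)c1F`

The two reactions shown share their class: either one, taken from left to right as drawn, is a 1,3-dipolar cycloaddition of a diazo compound to an alkyne.

The single change between the two structures is the aryl group on C1: the 3,5-difluorophenyl member carries a 3,5-difluorophenyl group there, the pentafluorophenyl member a pentafluorophenyl group. The ortho and para positions of that ring hold hydrogen atoms in the 3,5-difluorophenyl member and fluorine atoms in the pentafluorophenyl member. In each member the left-hand side consists of two separate molecules. One is the diazo compound, with C9, N8 and N2 in a row, a positive formal charge on N8 and a negative one on N2. The other is a terminal alkyne with the triple bond C3-C1, a hydrogen atom on C3 and the aryl group on C1. The right-hand side is one molecule, built on a five-membered ring of C1, C3, C9, N8 and N2. Two bonds form in both members: C9-C3 and N2-C1. C9-N8 drops to a single bond, C3-C1 goes from a triple to a double bond, and both formal charges are gone. On each side the aryl group stands directly on C1, an atom whose bonds change; on the right-hand side C1 is a ring atom bound to N2 and C3. The fluorine atoms stand further off, on carbons of the aryl ring that have no bond to C1.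

Which member has the lower, that is the more negative, reaction energy is said only for differences above 1.0 kcal/mol; structures are not part of the comparison: reactants and products are those of B3LYP-D3(BJ)/def2-SVP, and so are the harmonic frequencies; right-hand side less left-hand side, taken between the separate, relaxed molecules of the two sides: that is either member's reaction energy; the four reaction energies are computed at B3LYP-D3(BJ)/def2-SVP for the gas phase; a molecule's zero-point-corrected energy takes in, beside the electronic energy, the energy that its harmonic vibrations keep at absolute zero.

In electronic energy the 3,5-difluorophenyl member shows a reaction energy of -56.6 kcal/mol, the pentafluorophenyl member one of -54.3 kcal/mol: the 3,5-difluorophenyl member is lower in reaction energy by 2.3 kcal/mol.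

Taken in the zero-point-corrected energy, the reaction energy is -51.3 kcal/mol in the 3,5-difluorophenyl member's case and -49.1 kcal/mol in the pentafluorophenyl member's; the difference comes to 2.2 kcal/mol, and the lower value belongs to the 3,5-difluorophenyl member.

On paper, the pentafluorophenyl member's reaction forwards and the 3,5-difluorophenyl member's backwards add up to an exchange, whose energy is the pentafluorophenyl member's reaction energy less the 3,5-difluorophenyl member's.

On going from electronic energy to the zero-point-corrected energy the reaction energy of the 3,5-difluorophenyl member shifts by +5.3 kcal/mol, the one of the pentafluorophenyl member by +5.2 kcal/mol; with its sign, the difference is +2.3 kcal/mol before and +2.2 kcal/mol after the change, 0.1 kcal/mol apart.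

From 315 reactions of this class 329 pairs were formed and counted: this change of the kind of energy shifts a reaction energy by 4.7 kcal/mol and the difference within a pair by 0.2 kcal/mol, median sizes; in eight pairs out of ten the difference changes by at most 0.5 kcal/mol; of 261 pairs with a lower member in electronic energy, that member is still the lower in the zero-point-corrected energy in 257, the other one in none, and the call is too close in 4; this pair was itself counted.

For one more pair from the class, the difference in the zero-point-corrected energy can be put equal to the one in electronic energy, a rule that is off by 0.5 kcal/mol or less eight times out of ten; the ranking is kept in 257 of 261 ranked pairs; single reaction energies are shifted at least twice as much, 4.7 kcal/mol against 0.2 kcal/mol in the median; what is measured is the change of the kind of energy, not the error of the harmonic treatment.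

In this pair the difference changes by 0.1 kcal/mol, within the rule's 0.5 kcal/mol; and the 3,5-difluorophenyl member keeps the lower reaction energy from electronic energy to the zero-point-corrected energy.

How often such an estimate holds was counted on some computed cases of the class; for further cases it may hold less often.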